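`CC(=O)[CH:4]=[N+:6]=[N-:7].CC/[CH:2]=[CH:1]/C=O`

Let us start with the bonds. Two new bonds are needed: C4-C1 forms and N7-C2 forms. Nothing is cut outright. Here is the whole change with its labels: `CC(=O)[CH:4]=[N+:6]=[N-:7].CC/[CH:2]=[CH:1]/C=O>>CC[C@H:2]1[N:7]=[N:6][C@H:4](C(C)=O)[C@@H:1]1C=O`.

Look at the two molecules one at a time. The first is `CC(=O)[CH:4]=[N+:6]=[N-:7]`. C4 carries a hydrogen and an acetyl group, N6 stands in the middle with a formal positive charge, and N7 is the terminal atom with a formal negative charge. The second is `CC/[CH:2]=[CH:1]/C=O`. C1 bears the aldehyde group, C2 bears the ethyl group, and a double bond joins them.

What do you get when both new bonds are in place? You get `CC[C@H:2]1[N:7]=[N:6][C@H:4](C(C)=O)[C@@H:1]1C=O`. Count the ring as drawn: C2, N7, N6, C4 and C1, five atoms. Inside it, C1-C2 drops to a single bond, and C4-N6 drops to a single bond as well. The formal charges on the two nitrogen atoms are gone in the product.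

Now the open questions. How high is the barrier? Where on the path does the transition state lie? And how far has each of the two new bonds come at a given point? You cannot read any of that off the drawings, so we walk along the computed path from the reactant end to the product end.

Two conventions come in at this stage. For the energies, the level is B3LYP-D3(BJ)/def2-SVP in the gas phase and the energies are given in electronic energy, unless something else is named; a barrier is counted from the complex of the two partners. For the bonds, the bond orders are of Wiberg's kind, in the IAO basis.

Begin at the reactant end and look at the two gaps that have to close, the one between C4 and C1 and the one between N7 and C2. In the calculation, at 3% of the stretch of the path in which the bonds change the electronic energy at B3LYP-D3(BJ)/def2-SVP in the gas phase is 8.9 kcal/mol above the complex of the two partners, with C4-C1 at 2.74 Å (bond order 0.04), N7-C2 at 2.48 Å (0.08).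

Where is the top? On this path the transition state comes at 47% of the stretch of the path in which the bonds change, and judged by how far the bond changes have come, the transition state is early. The reacting atoms form a ring of five atoms there. How high is it? The saddle point stands for a 20.0 kcal/mol barrier in electronic energy above the complex of the two partners at B3LYP-D3(BJ)/def2-SVP in the gas phase. With the energy taken again on the same geometries, you have a 22.0 kcal/mol barrier in electronic energy above the complex of the two partners at ωB97M-V/def2-TZVP//B3LYP-D3(BJ)/def2-SVP in the gas phase.

Is there a resting place anywhere on the way? As computed, the path runs in one stage.

What about the progress of each new bond? For the carbon-carbon link, C4-C1 reaches half of its change at 59% of the stretch of the path in which the bonds change. For the nitrogen-carbon link, N7-C2 reaches half of its change at 52% of that stretch.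

Now go on to the product end. Keep your eye on the same two distances and their bond orders, and note on which side of the starting complex the energy stands. There, at 96% of the stretch of the path in which the bonds change the electronic energy at B3LYP-D3(BJ)/def2-SVP in the gas phase is 5.6 kcal/mol below the complex of the two partners, with C4-C1 at 1.74 Å (bond order 0.85), N7-C2 at 1.56 Å (0.92).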